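`C[Si](C)(C)O[C:3]1=[CH:8][CH:4]=[CH:6][CH2:10][S:1](=O)(=O)[CH2:7]1`

The sulfonyl sulfur S1 sits in a seven-membered ring, flanked by the two methylene carbons C10 and C7. C7 is bonded to C3, which carries the trimethylsilyloxy group and a double bond to C8. C10 is bonded to C6, which carries a double bond to C4, and a single bond links C4 and C8. The step is drawn as `C[Si](C)(C)O[C:3]1=[CH:8][CH:4]=[CH:6][CH2:10][S:1](=O)(=O)[CH2:7]1>>C[Si](C)(C)O[C:3](/[CH:8]=[CH:4]\[CH:6]=[CH2:10])=[CH2:7].O=[S:1]=O`. The step drawn here, read from left to right, is a cheletropic loss of sulfur dioxide from a 2,7-dihydrothiepine 1,1-dioxide to a hexa-1,3,5-triene whose middle double bond is cis along the chain. The bonds C10-S1 and C7-S1 break. C10-C6, C4-C8 and C3-C7 rise to double bonds, while C6-C4 and C8-C3 drop to single bonds.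

The forecaster reasoned that orbital symmetry allowed this extrusion. The silyloxy group on C3 should help slightly, since its oxygen would donate into the developing C3-C7 double bond. The forecaster expected the extended delocalization of the forming triene to aid the transition state as well. The barrier would then lie somewhat under that of the unsubstituted parent ring. For the overall change, the forecaster mistakenly reasoned that two carbon-sulfur bonds would be traded for two new pi bonds and a released sulfur dioxide, though the net gain is only one pi bond. On the forecaster's count, the gain in conjugation should tip the balance downhill on the electronic surface.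

How high is the climb? Energies are given in electronic energy at ωB97M-V/def2-TZVP//B3LYP-D3(BJ)/def2-SVP in the gas phase, unless something else is named, and a barrier is counted from the reactant at its lowest located minimum. The calculation finds a barrier of 33.8 kcal/mol in electronic energy above the reactant at its lowest located minimum at ωB97M-V/def2-TZVP//B3LYP-D3(BJ)/def2-SVP in the gas phase. The blind forecast of 32.0 kcal/mol for the barrier in electronic energy above the reactant at its lowest located minimum at ωB97M-V/def2-TZVP//B3LYP-D3(BJ)/def2-SVP in the gas phase was 1.8 kcal/mol too low, which counts as a hit.

Zero-point energy is the vibrational energy that a molecule retains even in its lowest vibrational state. With this term included, the saddle point stands at a barrier of 31.7 kcal/mol in electronic energy with zero-point energy above the reactant at its lowest located minimum at ωB97M-V/def2-TZVP//B3LYP-D3(BJ)/def2-SVP in the gas phase. Enthalpy comes next, with a barrier of 31.9 kcal/mol in enthalpy above the reactant at its lowest located minimum at ωB97M-V/def2-TZVP//B3LYP-D3(BJ)/def2-SVP in the gas phase. The harmonic treatment of free energy brings a barrier of 31.5 kcal/mol in free energy (harmonic, 1 atm) above the reactant at its lowest located minimum at ωB97M-V/def2-TZVP//B3LYP-D3(BJ)/def2-SVP in the gas phase. Moving this value to the other standard state gives a barrier of 31.5 kcal/mol in free energy (harmonic, 1 M) above the reactant at its lowest located minimum at ωB97M-V/def2-TZVP//B3LYP-D3(BJ)/def2-SVP in the gas phase. The low-mode treatment then yields a barrier of 31.4 kcal/mol in free energy (low modes after Grimme, 1 atm) above the reactant at its lowest located minimum at ωB97M-V/def2-TZVP//B3LYP-D3(BJ)/def2-SVP in the gas phase. Going from electronic energy to free energy (low modes after Grimme, 1 atm) at B3LYP-D3(BJ)/def2-SVP in the gas phase lowers the barrier, counted from the reactant at its lowest located minimum, by 2.4 kcal/mol. The standard state is the last term here, with a barrier of 31.4 kcal/mol in free energy (low modes after Grimme, 1 M) above the reactant at its lowest located minimum at ωB97M-V/def2-TZVP//B3LYP-D3(BJ)/def2-SVP in the gas phase.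

The count can also start from the minimum that the path itself reaches on its reactant side, and there the saddle point stands at a barrier of 33.8 kcal/mol in electronic energy above the minimum at the reactant end of the path at ωB97M-V/def2-TZVP//B3LYP-D3(BJ)/def2-SVP in the gas phase.

The path closes with a 24.2 kcal/mol reaction energy in electronic energy between the minima at the two ends of the path at ωB97M-V/def2-TZVP//B3LYP-D3(BJ)/def2-SVP in the gas phase. The same path shows an 11.3 kcal/mol reaction energy in electronic energy between the minima at the two ends of the path at B3LYP-D3(BJ)/def2-SVP in the gas phase. The separated sides show a 22.3 kcal/mol reaction energy in electronic energy between the separate, relaxed molecules of the two sides at ωB97M-V/def2-TZVP//B3LYP-D3(BJ)/def2-SVP in the gas phase. The blind forecast of -10.0 kcal/mol for the reaction energy in electronic energy between the separate, relaxed molecules of the two sides at ωB97M-V/def2-TZVP//B3LYP-D3(BJ)/def2-SVP in the gas phase was 32.3 kcal/mol too low.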